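Here is today's step; read it with me from left to right: `C/[C:9](=[CH:6]/[C:7](C(F)(F)F)=[O:3])[O:1][C:5](=O)c1cccc(C#N)c1>>C[C:9](/[CH:6]=[C:7](/C(F)(F)F)[O:3][C:5](=O)c1cccc(C#N)c1)=[O:1]`.

On seeing these two structures, the forecaster pictured the acyl carbon C5 bridged between O1 and O3. As drawn, from left to right, this step is a 1,5-shift of an acyl group between the two oxygens of an enol ester of a 1,3-dicarbonyl compound.

What can you read off the drawing by yourself? On the left, C5 is a carbonyl carbon that carries an aryl ring with a cyano group, and it is bonded to O1. O1 sits on C9, and C9 also bears the methyl group. C9 has a double bond to C6, and C6 is joined to C7. C7 bears the trifluoromethyl group and has a double bond to O3. On the right, C5 is bonded to O3 instead, so O3-C5 forms and O1-C5 breaks. Look at the chain between the two oxygens as well. In the drawing, C7-C6 and C9-O1 each rise to a double bond, while C6-C9 and O3-C7 each drop to a single bond.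

Now put yourself in the forecaster's place, with nothing but these drawings in front of you. What would the substituents do? The forecaster reasoned that the trifluoromethyl group would pull electron density from C7 and would make O3 a poorer nucleophile. It expected the cyano group and the ester carbonyl to make C5 quite electrophilic. The forecaster argued that this would help the attack by O3. It expected these effects to keep the barrier from being very high. The forecaster judged that the product would be somewhat less stable than the reactant. Both partial bonds should be long at the saddle point. O3-C5 should be a little shorter than O1-C5 on a mildly uphill step. The forecaster concluded that the transition state would lie past the midpoint and be late.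

Let us turn to the calculation and take the energies. Barriers are counted from the reactant at its lowest located minimum; unless something else is named they are given in electronic energy, in the gas phase, at ωB97M-V/def2-TZVP//B3LYP-D3(BJ)/def2-SVP. For the two ends of the step, the calculation has a reaction energy in electronic energy between the separate, relaxed molecules of the two sides at ωB97M-V/def2-TZVP//B3LYP-D3(BJ)/def2-SVP in the gas phase that comes to 0.0 kcal/mol.

And the climb between those two ends? The path passes over a barrier of 17.5 kcal/mol in electronic energy above the reactant at its lowest located minimum at ωB97M-V/def2-TZVP//B3LYP-D3(BJ)/def2-SVP in the gas phase. The blind forecast of 27.0 kcal/mol for the barrier in electronic energy above the reactant at its lowest located minimum at ωB97M-V/def2-TZVP//B3LYP-D3(BJ)/def2-SVP in the gas phase came out 9.5 kcal/mol too high.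

Next, you want the geometry. How long are the two bonds at the ends of the path where each exists in full? The path opens with O1-C5 at 1.38 Å at the reactant end of the path, and it closes with O3-C5 at 1.39 Å at the product end of the path.

What happens between those ends? For the bond that forms, the optimised structure has O3-C5 at 1.76 Å at the transition state. The forecast of 1.92 Å for O3-C5 came out 0.16 Å too long. Its counterpart shows O1-C5 at 1.77 Å. The forecast of 1.98 Å for O1-C5 came out 0.21 Å too long. Set the two side by side. O3-C5 at the transition state, 1.76 Å, and O1-C5, 1.77 Å, are about the same.

Distances are one view of the saddle point, and bond orders give you another. Charges are IAO charges and bond orders are Wiberg bond orders in the IAO basis, at B3LYP-D3(BJ)/def2-SVP. The two bonds in play show O3-C5 with a bond order of 0.45 at the transition state and O1-C5 with a bond order of 0.45. Along the carbon chain you find C7-C6 with a bond order of 1.41 and C6-C9 with a bond order of 1.30. The two carbon-oxygen bonds of the chain show C9-O1 with a bond order of 1.44 and O3-C7 with a bond order of 1.40.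

What about the charges? Take each atom at both points of the path. For the oxygen that lets go, you read a charge of -0.32 e on O1 at the reactant end of the path and a charge of -0.38 e on O1 at the transition state. For the oxygen that takes over, you read a charge of -0.39 e on O3 at the reactant end of the path and a charge of -0.38 e on O3 at the transition state. The acyl carbon between them has a charge of 0.52 e on C5 at the reactant end of the path and a charge of 0.53 e on C5 at the transition state.

One question remains for you: where on the path does the saddle point lie? Along the path the bonds change in one stage. The calculation assigns the step a synchronicity of 0.93 at the transition state. O3-C5 has covered 47% of the way to its product bond order at the transition state. O1-C5 has covered 54% of the way to its product bond order. The two forming and breaking bonds have made 50% of their change in bond order on average. The blind forecast that the transition state would be late does not hold: the transition state is central.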